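In `FC(F)(F)[C:1]([CH:10]=[C:6]=[O:2])=[O:7].FC(F)(F)[C:9](C(F)(F)F)=[O:3]>>FC(F)(F)[C:1]1=[CH:10][C:6](=[O:2])[O:3][C:9](C(F)(F)F)(C(F)(F)F)[O:7]1`, two bonds have to be made, O7-C9 and C6-O3, and none has to be broken: the other changes are changes of order between atoms that stay bonded. The reactant `[O:2]=[C:6]=[CH:10][C:1](=[O:7])C(F)(F)F` is a ketene carrying a trifluoroacetyl group. Its chain runs from the carbonyl oxygen O7 through the carbonyl carbon C1, which bears a trifluoromethyl group, to C10, which bears the one hydrogen, and on to the ketene carbon C6, which holds O2 by a double bond. The other reactant, `[O:3]=[C:9](C(F)(F)F)C(F)(F)F`, is hexafluoroacetone: its carbonyl carbon C9 bears two trifluoromethyl groups, and O3 is its oxygen. Read off the labels, O7 of the ketene joins C9 of the ketone, and O3 of the ketone joins C6 of the ketene. Both ends of the four-atom chain O7, C1, C10, C6 are thus tied to the two atoms of the carbonyl group of the ketone.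

The product `[O:2]=[C:6]1[CH:10]=[C:1](C(F)(F)F)[O:7][C:9](C(F)(F)F)(C(F)(F)F)[O:3]1` is a six-membered ring with two oxygen atoms in it and one carbon-carbon double bond. Going round it, one meets O7, C1, C10, C6, O3 and C9, and C9 closes back onto O7. C1-C10 rises to a double bond, and O7-C1 drops to a single bond. C10-C6 drops to a single bond. C9-O3 drops to a single bond, and C9 ends as a ring carbon bonded to O3, O7 and two trifluoromethyl groups. In the ketene, C6 carries two double bonds, to C10 and O2; in the product it carries one, to O2, and single bonds to C10 and O3. O2 stands outside the ring as drawn, and C10 keeps its hydrogen.

No structure was relaxed in a solvent: each number there rests on single points at the gas-phase geometries and is set against the gas phase; energies are electronic, at B3LYP-D3(BJ)/def2-SVP, the barrier counted from the complex of the two partners; 0.5 kcal/mol or less counts as about the same. The calculation gives this step a barrier of 4.2 kcal/mol in the gas phase. For acetonitrile, the conductor-like model raises the barrier by 1.2 kcal/mol; SMD raises it by 1.1 kcal/mol. For toluene, the conductor-like model raises the barrier by 0.7 kcal/mol; SMD raises it by 0.6 kcal/mol. Acetonitrile and toluene leave the barrier about where the other does, 0.5 kcal/mol apart, both in the conductor-like model. The charges are IAO charges. The labelled atoms are, as drawn, the ketene atoms C1, C10, C6, O2 and O7 and the ketone atoms C9 and O3; at them O7-C9 and C6-O3 form, C1-C10 rises to a double bond, and O7-C1, C10-C6 and C9-O3 drop to single bonds, with O2-C6 drawn double on both sides. The labelled atoms bear about as much charge, whatever its sign, at the transition state as at the reactant end of the path. Of every 100 steps computed alike whose labelled atoms bear about as much charge, signs aside, at the transition state, acetonitrile in the conductor-like model lowers the barrier in 46, leaves it about the same in 36 and raises it in 18: this step is one of the 18 with the higher barrier; in SMD acetonitrile raises this step's barrier.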